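A: How high is the barrier of this step?

B: Start with the drawing. `OC[C@H]1O[C@@H](S[C@@H]2C[C:2](=[O:4])[C@@H]3OC[C@H]2O3)[C@H]([OH:6])[C@@H](O)[C@@H]1O.[RuH:3]<-1<-2<-3<-4<-56(<-[NH2:7]CC[N]6S(C)(=[O:5])=O)<-[cH]6[c]1(C)[cH]2[c]5([cH]3[c]64C)C>>OC[C@H]1O[C@@H](S[C@@H]2C[C@H:2]([OH:4])[C@@H]3OC[C@H]2O3)[C@H]([OH:6])[C@@H](O)[C@@H]1O.[Ru:3]<-1<-2<-3<-4<-56(<-[cH]7[c]1([cH]5[c]4([cH]3[c]27C)C)C)[N](CC[NH:7]6)S(C)(=[O:5])=O`. Both energies and geometries stem from a neural network potential, OrbMol v2.

A: What sits on the metal?

B: At the start Ru3 bears mesitylene and a mesylated ethylenediamine. H3 sits on Ru3 and H7 on N7. An ethylene link joins N7 to the ligand's second nitrogen, which carries the sulfonyl group with O5.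

A: And the partner?

B: A ketone, C2 with O4, in a bridged bicycle with ring oxygens. A sulfur ties that bicycle to a sugar ring carrying hydroxyl groups and a hydroxymethyl group, and H6 sits on one of those hydroxyls. The step is the reduction of a carbonyl group by a ruthenium hydride and the amine bound beside it.

A: Which atoms move?

B: As the drawing has it, C2-H3 and O4-H7 form, and Ru3-H3 and N7-H7 break. This is a single step of the cycle, from a complex taken as formed. The two molecules lie together as a single complex at the start and at the end.

A: The drawing leaves the timing open. How far have H3 and H7 travelled at the saddle point?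

B: The hydride still bridges metal and carbon at the transition state, nearer to carbon, while the proton is on the move. C2-H3 is 1.21 Å in the transition structure, and Ru3-H3 is 1.88 Å at the transition state. At the transition state O4-H7 reads 1.31 Å, and N7-H7 is 1.20 Å at the transition state. O4-C2 is 1.32 Å in the transition state. Ru3-N7 comes to 2.09 Å in the transition state. The angle Ru3-H3-C2 is 154° in the transition structure, and at the saddle point the angle N7-H7-O4 comes to 166°.

A: What does H6 do along the way?

B: The distance H6···O5 passes from 1.8 Å through 2.0 Å in the transition state to 1.9 Å.

A: Are there lengths for the ends as well?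

B: Bond lengths at the start and the end are left out, as too few were checked.

A: Can H3 arrive on C2 well ahead of H7 reaching O4?

B: A stop on the way, at an ion pair in which only the hydride has moved, is not ruled out by this method, and it would mean a second saddle point.

A: Now the energies?

B: OrbMol v2 approximates ωB97M-V/def2-TZVPD, and a small network trained at that level on similar steps corrected its electronic energies. Zero-point energy is missing from the electronic energies, while a hydrogen moves in this step. Gas-phase electronic energy is meant, counted from the starting form. This step carries a 14.2 kcal/mol barrier. The start is one located arrangement of the partners, in one conformer, which need not be the lowest. The reverse direction has a barrier of 7.8 kcal/mol for the way back. Counted from the start, the final form is 6.4 kcal/mol higher.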